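Notes to self on the ring opening `C[C:2]1=[N:5][CH:6]=[CH:9][C:7]1(C)C>>C[C-:2]=[N+:5]=[CH:6][CH:9]=[C:7](C)C`. The forecaster reasoned that this five-membered ring opens in a pericyclic way. It expected the open chain to carry separated charges and to lie high in energy.

What the drawing gives, so I can rebuild it later. The reactant `C[C:2]1=[N:5][CH:6]=[CH:9][C:7]1(C)C` is a ring of five atoms. C7 is the quaternary carbon with two methyl groups, and its ring neighbours are C9 and C2. C2 carries one methyl group and is doubly bonded to N5. N5 is joined to C6, and C6 is doubly bonded to C9. In the product `C[C-:2]=[N+:5]=[CH:6][CH:9]=[C:7](C)C` the ring is gone. C7-C2 breaks. C7-C9 rises to a double bond, C9-C6 drops to a single bond, and C6-N5 rises to a double bond. As drawn, C2 ends with a formal negative charge and N5 with a formal positive one.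

Now the forecaster's chain of thought toward the barrier. The forecaster argued that the two methyl groups on C7 should weaken the breaking bond and should help the alkene that appears at C7. It thought that the methyl group on C2 would give the developing negative charge only slight support. The forecaster judged that none of this would pay for trading a strong single bond for a charge-separated chain. The barrier was expected to sit close to the reaction energy plus a pericyclic increment on top.

On geometry, the forecaster reasoned that an energy-costly step should have a transition state that looks like the open product. The breaking bond should then be stretched substantially, on the long side for an opening of this kind, and the shift of the double bonds should be largely done.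

Then the calculation. For the path itself, the path runs in one stage. The breaking bond starts with C7-C2 measuring 1.53 Å at the reactant end of the path, and the saddle point has C7-C2 measuring 2.58 Å at the transition state. A convention to remember here: the charges are IAO charges and the bond orders are of Wiberg's kind, in the IAO basis. The calculation gives a bond order of 0.29 for C7-C2 at the transition state, and C7-C2 has made 76% of its change in bond order. Along the rest of the chain the saddle point shows a bond order of 1.47 for C7-C9, a bond order of 1.40 for C9-C6 and a bond order of 1.36 for C6-N5. For the charges at the two ends of the breaking bond, the calculation gives C2 with a charge of 0.18 e at the reactant end of the path and C7 with a charge of 0.01 e. At the saddle point it gives C2 with a charge of 0.03 e at the transition state and C7 with a charge of 0.00 e.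

Energies next, with the convention up front: energies are given in electronic energy at B3LYP-D3(BJ)/def2-SVP in the gas phase, unless something else is named, and a barrier is counted from the minimum at the reactant end of the path. The calculation gives a reaction energy of 38.7 kcal/mol in electronic energy between the minima at the two ends of the path at B3LYP-D3(BJ)/def2-SVP in the gas phase. For the climb across the three methods, on this one geometry the barrier in electronic energy above the minimum at the reactant end of the path in the gas phase comes to 63.5 kcal/mol at M06-2X/def2-TZVP, 65.0 kcal/mol at ωB97M-V/def2-TZVP and 57.2 kcal/mol at B3LYP-D3(BJ)/def2-SVP.

Item by item, what became of the forecast. On the barrier: the blind forecast of 42.0 kcal/mol for the barrier in electronic energy above the minimum at the reactant end of the path at B3LYP-D3(BJ)/def2-SVP in the gas phase came out 15.2 kcal/mol too low. On the length of the breaking bond: the blind forecast of 2.30 Å for C7-C2 at the transition state came out 0.28 Å too short. On the position of the saddle point along the path: the blind forecast that the transition state would be late holds: this is a late transition state. On the same geometries the more reliable ωB97M-V/def2-TZVP gives this step a reaction energy of +49.5 kcal/mol.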